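`O=[C:9]1[CH2:1][C@@H:2](c2ccccn2)[O:5]1`

The bonds that have to break are C1-C9 and C2-O5, in `O=[C:9]1[CH2:1][C@@H:2](c2ccccn2)[O:5]1>>O=[C:9]=[O:5].c1ccc([CH:2]=[CH2:1])nc1`; C1-C2 and O5-C9 remain, and each rises to a double bond. As drawn, from left to right, this step is a loss of carbon dioxide from a beta-lactone ([2+2] cycloreversion to an alkene). The reactant `O=[C:9]1[CH2:1][C@@H:2](c2ccccn2)[O:5]1` is built on a four-membered ring that runs through C9, C1, C2 and O5. C9 is the carbonyl carbon: it bears an unlabelled oxygen by a double bond and has single bonds to C1 and O5. C1 is a methylene carbon with two hydrogens, placed between C9 and C2. C2 bears one hydrogen and a pyridine ring, attached through the ring carbon next to the pyridine nitrogen, and it is the one stereocentre of the molecule, drawn with a defined configuration. O5 is the ring oxygen, with single bonds to C2 and C9. Cleaving C1-C9 and C2-O5 divides the four ring atoms into two pairs: C9 with O5, and C1 with C2. The pyridine ring carries no labels and is drawn alike on both sides, and the carbonyl oxygen stays on C9. New in the products are a second carbon-oxygen double bond at C9, in carbon dioxide `O=C=O`, and the double bond between C1 and C2 in `[CH2:1]=[CH:2]c1ccccn1`, where C1 is a terminal methylene carbon and C2, no longer a stereocentre, bears one hydrogen and the pyridine ring. On geometries from B3LYP-D3(BJ)/def2-SVP throughout: electronic energies in the gas phase, with barriers from the reactant at its lowest located minimum. -0.9 kcal/mol: by so much this step's barrier moves from M06-2X/def2-TZVP, 42.5 kcal/mol, to ωB97M-V/def2-TZVP, 41.6 kcal/mol. Of its class 166 steps are computed alike: for them that move has a median of -0.6 kcal/mol, and eight of ten lie between -1.2 kcal/mol and 0.0 kcal/mol: this step lies inside that span. What to allow for on a next step of this class computed alike: 0.6 kcal/mol around the barrier at M06-2X/def2-TZVP with the class's median added, as in eight of ten or more of these steps. For this step too the sum came within the allowance: 41.9 kcal/mol, 0.3 kcal/mol from its barrier at ωB97M-V/def2-TZVP.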